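The methyl member: `C[C:3](C)=[C:8]=O.C[C:2]1=[CH:1]C1>>C[C:3]1(C)[C:8](=O)[C@@H:1]2C[C@:2]12C`

The fluoro member: `C[C:3](F)=[C:8]=O.C[C:2]1=[CH:1]C1>>C[C@:3]1(F)[C:8](=O)[C@H:1]2C[C@@:2]12C`

One class holds both reactions shown: taken from left to right as drawn, either one is a [2+2] cycloaddition of a ketene with an alkene to a cyclobutanone.

The alkene is the same on both left-hand sides: a three-membered carbon ring with a double bond in it. That double bond is C1-C2, with a methyl group on C2 and a hydrogen on C1. Its partner in each member is a ketene, in which C3 is doubly bonded to C8 and C8 is doubly bonded to oxygen; C3 also carries a methyl group. Each right-hand side is one molecule, a cyclobutanone sharing an edge with the three-membered ring. The new bonds are C3-C2 and C8-C1. C3-C8 drops to a single bond, and C1-C2 drops to a single bond. The one group that is changed sits directly on C3, an atom whose bonds change, on both sides of the reaction: a second methyl group in the methyl member, a fluorine atom in the fluoro member.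

The structures of reactants and products were optimised once, at B3LYP-D3(BJ)/def2-SVP, and both levels use them; right-hand side less left-hand side, taken between the separate, relaxed molecules of the two sides: that is either member's reaction energy; the four reaction energies are electronic energies, computed for the gas phase; reaction energies are ranked with their signs, the more negative being the lower, and not ranked at 1.0 kcal/mol or less apart.

The methyl member has a reaction energy of -53.4 kcal/mol at B3LYP-D3(BJ)/def2-SVP, the fluoro member one of -68.0 kcal/mol; the two differ by 14.6 kcal/mol, with the fluoro member the lower.

The reaction energies at ωB97M-V/def2-TZVP are -55.3 kcal/mol (the methyl member) and -70.1 kcal/mol (the fluoro member); the difference comes to 14.8 kcal/mol, and the lower value belongs to the fluoro member.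

Run the fluoro member's reaction forwards and the methyl member's backwards, on paper: the energy of that exchange is the fluoro member's reaction energy less the methyl member's.

The methyl member's reaction energy shifts by -1.9 kcal/mol between B3LYP-D3(BJ)/def2-SVP and ωB97M-V/def2-TZVP; the fluoro member's shifts by -2.1 kcal/mol: the difference goes from -14.6 kcal/mol to -14.8 kcal/mol, a change of 0.2 kcal/mol.

From 53 reactions of this class 40 pairs were formed and counted: this change of level shifts a reaction energy by 0.8 kcal/mol and the difference within a pair by 0.4 kcal/mol, median sizes; in eight pairs out of ten the difference changes by at most 0.7 kcal/mol; 36 pairs can be ranked at B3LYP-D3(BJ)/def2-SVP, and at ωB97M-V/def2-TZVP the ranking is unchanged in 36, reversed in none and lost, as too close, in none; this pair is one of the pairs counted for the class.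

If a further pair from the class is to be judged, take the difference as it stands at B3LYP-D3(BJ)/def2-SVP and use that value at ωB97M-V/def2-TZVP: eight pairs out of ten stay within 0.7 kcal/mol; in 36 of the 36 ranked pairs the lower member stays the same; a difference changes by 0.4 kcal/mol in the median, a reaction energy on its own shifts by 0.8 kcal/mol: at least twice as much; whether either level is right in itself, these counts do not say.

This pair's own difference changes by 0.2 kcal/mol between the two settings, within the rule's 0.7 kcal/mol; the ranking is the same both times: the fluoro member lies lower at B3LYP-D3(BJ)/def2-SVP and at ωB97M-V/def2-TZVP.

How often such an estimate holds was counted on some computed cases of the class; for further cases it may hold less often.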